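The reactant `O=c1oc(-c2ccc(C3CCC3)s2)ns1` is built on a five-membered ring that carries a thiophene, and the thiophene bears a cyclobutyl group. With labels on the reacting atoms, the step is drawn as `O=[c:7]1[o:4][c:9](-c2ccc(C3CCC3)s2)[n:3][s:6]1>>O=[C:7]=[O:4].c1cc([C:9]#[N+:3][S-:6])sc1C1CCC1`. In the ring, C9 bears the thiophene and is joined to O4 and N3, while C7 bears the exocyclic carbonyl oxygen and is joined to O4 and S6. As drawn, from left to right, this step is a loss of carbon dioxide from a 1,3,4-oxathiazol-2-one to a nitrile sulfide. The bonds C9-O4 and S6-C7 break in the same step, C7-O4 rises to a double bond, and C9-N3 rises to a triple bond. C9, N3 and S6 remain joined as a chain in the nitrile sulfide `[S-][N+]#Cc1ccc(C2CCC2)s1`.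

From the structures one would expect both ring bonds to stretch in one transition state while C7 straightens toward carbon dioxide. The forecaster reasoned that this transition state would pay for the partial loss of two sigma bonds before the new pi bonds were formed. The forecaster thought that the ring would offer only modest stabilization, but that the cost of the stretched bonds would remain. The forecaster reasoned that the very stable carbon dioxide would be offset by a high-energy dipole with a weak nitrogen-sulfur bond and separated charges. The forecaster expected a step close to thermoneutral and slightly uphill on electronic energy.

The question now is how high the climb comes out. The level is ωB97M-V/def2-TZVP//B3LYP-D3(BJ)/def2-SVP in the gas phase and the energies are given in electronic energy, unless something else is named; a barrier is counted from the reactant at its lowest located minimum. For the loss of carbon dioxide, the calculation gives a barrier in electronic energy above the reactant at its lowest located minimum at ωB97M-V/def2-TZVP//B3LYP-D3(BJ)/def2-SVP in the gas phase that comes to 41.6 kcal/mol. The blind forecast of 34.0 kcal/mol for the barrier in electronic energy above the reactant at its lowest located minimum at ωB97M-V/def2-TZVP//B3LYP-D3(BJ)/def2-SVP in the gas phase lies 7.6 kcal/mol under the calculated value.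

The same saddle point can be quoted in other kinds of energy. The zero-point correction comes first, with a barrier in electronic energy with zero-point energy above the reactant at its lowest located minimum at ωB97M-V/def2-TZVP//B3LYP-D3(BJ)/def2-SVP in the gas phase that comes to 39.5 kcal/mol. Next comes a barrier in enthalpy above the reactant at its lowest located minimum at ωB97M-V/def2-TZVP//B3LYP-D3(BJ)/def2-SVP in the gas phase that comes to 40.1 kcal/mol. The free energy of activation is the difference in free energy between the saddle point and the reactant, the quantity that enters the rate of a step. The harmonic treatment brings a barrier in free energy (harmonic, 1 atm) above the reactant at its lowest located minimum at ωB97M-V/def2-TZVP//B3LYP-D3(BJ)/def2-SVP in the gas phase that comes to 37.2 kcal/mol. The other standard state comes with a barrier in free energy (harmonic, 1 M) above the reactant at its lowest located minimum at ωB97M-V/def2-TZVP//B3LYP-D3(BJ)/def2-SVP in the gas phase that comes to 37.2 kcal/mol. The treatment of low modes yields a barrier in free energy (low modes after Grimme, 1 atm) above the reactant at its lowest located minimum at ωB97M-V/def2-TZVP//B3LYP-D3(BJ)/def2-SVP in the gas phase that comes to 38.2 kcal/mol. Its counterpart for the other standard state is a barrier in free energy (low modes after Grimme, 1 M) above the reactant at its lowest located minimum at ωB97M-V/def2-TZVP//B3LYP-D3(BJ)/def2-SVP in the gas phase that comes to 38.2 kcal/mol.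

The level of theory is the next thing to vary. The barrier in electronic energy above the reactant at its lowest located minimum in the gas phase, always with the saddle point and the minima on both sides as optimised at B3LYP-D3(BJ)/def2-SVP, comes to 33.6 kcal/mol at B3LYP-D3(BJ)/def2-SVP, 34.2 kcal/mol at B3LYP-D3(BJ)/6-31G(d), 38.0 kcal/mol at M06-2X/6-311+G(d,p), 40.6 kcal/mol at ωB97X-D/def2-SVP and 41.6 kcal/mol at ωB97M-V/def2-TZVP. Set against the level of the geometry, three comparisons can be made. In the first, in electronic energy in the gas phase, the change from B3LYP-D3(BJ)/def2-SVP to B3LYP-D3(BJ)/6-31G(d)//B3LYP-D3(BJ)/def2-SVP moves the barrier, counted from the reactant at its lowest located minimum, by 0.6 kcal/mol, which counts as about the same. In the second, in electronic energy in the gas phase, the change from B3LYP-D3(BJ)/def2-SVP to M06-2X/6-311+G(d,p)//B3LYP-D3(BJ)/def2-SVP raises the barrier, counted from the reactant at its lowest located minimum, by 4.4 kcal/mol. In the third, in electronic energy in the gas phase, the change from B3LYP-D3(BJ)/def2-SVP to ωB97X-D/def2-SVP//B3LYP-D3(BJ)/def2-SVP raises the barrier, counted from the reactant at its lowest located minimum, by 7.0 kcal/mol.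

The step leads to carbon dioxide and the nitrile sulfide. The path ends with a reaction energy in electronic energy between the minima at the two ends of the path at ωB97M-V/def2-TZVP//B3LYP-D3(BJ)/def2-SVP in the gas phase that comes to 17.6 kcal/mol. The same path has a reaction energy in electronic energy between the minima at the two ends of the path at B3LYP-D3(BJ)/def2-SVP in the gas phase that comes to 7.8 kcal/mol. The step also has a reaction energy in electronic energy between the separate, relaxed molecules of the two sides at ωB97M-V/def2-TZVP//B3LYP-D3(BJ)/def2-SVP in the gas phase that comes to 21.9 kcal/mol. The blind forecast of 4.0 kcal/mol for the reaction energy in electronic energy between the separate, relaxed molecules of the two sides at ωB97M-V/def2-TZVP//B3LYP-D3(BJ)/def2-SVP in the gas phase lies 17.9 kcal/mol under the calculated value.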